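A: Begin with the bonds. In `C[C:9](=O)[C@@H:2](C)[C:4]#[N:7]` the acetyl carbon C9 is attached to C2, the carbon that also bears a methyl group and the cyano group. In `C[C:9](=O)[N:7]=[C:4]=[CH:2]C` the same acetyl carbon is attached to N7. So N7-C9 forms and C2-C9 breaks.

B: And the two atoms between them?

A: C2-C4 rises to a double bond, and C4-N7 drops to a double bond. The acetyl group travels from one end of the C2, C4, N7 chain to the other end.

B: Then C9 has to hold on to C2 while it reaches N7. Which ring does that give at the saddle point?

A: The reacting atoms C9, C2, C4 and N7 form a ring of four atoms there.

B: Now the energies. How high is the barrier, and how does the number move when the level is changed while the geometries are kept? State the convention before any number.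

A: For what comes next, the level is B3LYP-D3(BJ)/def2-SVP in the gas phase and the energies are given in electronic energy, unless something else is named; a barrier is counted from the minimum at the reactant end of the path. The other levels are single points on the geometries of the saddle point and of the minima on both sides.

B: Go through the levels in turn, then.

A: The calculation gives this much: on the geometries optimised at B3LYP-D3(BJ)/def2-SVP, the saddle point's and those of the minima on both sides, the barrier in electronic energy above the minimum at the reactant end of the path in the gas phase comes to 62.4 kcal/mol at B3LYP-D3(BJ)/def2-SVP, 62.9 kcal/mol at B3LYP/def2-SVP and 65.6 kcal/mol at ωB97M-V/def2-TZVP.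

B: What about the reaction energies?

A: At the geometry's own level the calculation gives a reaction energy in electronic energy between the minima at the two ends of the path at B3LYP-D3(BJ)/def2-SVP in the gas phase that comes to 16.8 kcal/mol. Leaving out the dispersion term, it gives a reaction energy in electronic energy between the minima at the two ends of the path at B3LYP/def2-SVP//B3LYP-D3(BJ)/def2-SVP in the gas phase that comes to 15.0 kcal/mol. The third level gives a reaction energy in electronic energy between the minima at the two ends of the path at ωB97M-V/def2-TZVP//B3LYP-D3(BJ)/def2-SVP in the gas phase that comes to 21.5 kcal/mol.

B: Back to the barrier. What does the dispersion term do to it?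

A: By the calculation, at B3LYP-D3(BJ)/def2-SVP, in electronic energy, the D3(BJ) dispersion term moves the barrier, counted from the minimum at the reactant end of the path, by 0.5 kcal/mol, which counts as about the same.

B: And the shift for the remaining level?

A: According to the calculation, in electronic energy in the gas phase, the change from B3LYP-D3(BJ)/def2-SVP to ωB97M-V/def2-TZVP//B3LYP-D3(BJ)/def2-SVP raises the barrier, counted from the minimum at the reactant end of the path, by 3.2 kcal/mol.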